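`COC(=O)[C:9]1=[C:1](c2ccccc2Cl)[N:4](C)[C:8](=[O:7])[C:6]1=[O:2]>>COC(=O)[C:9](/[C:1](c1ccccc1Cl)=[N:4]/C)=[C:6]=[O:2].[C-:8]#[O+:7]`

`COC(=O)[C:9]1=[C:1](C(F)(F)F)[N:4](C)[C:8](=[O:7])[C:6]1=O>>COC(=O)[C:9](/[C:1](C(F)(F)F)=[N:4]/C)=[C:6]=O.[C-:8]#[O+:7]`

As drawn, from left to right, either reaction is a loss of carbon monoxide from a pyrrole-2,3-dione to an imidoylketene.

The single change between the two structures is the group on C1: the 2-chlorophenyl member carries a benzene ring with chlorine on the carbon next to the point of attachment, the trifluoromethyl member a carbon with three fluorines. Everything else is drawn alike. Each reactant is a five-membered ring of one nitrogen and four carbons. Going round it: C1, N4, C8, C6, C9, back to C1. N4 carries a methyl group, C8 is a carbonyl carbon with O7, C6 is a carbonyl carbon too, C9 carries the methyl ester, and C9-C1 is the ring's double bond.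

In both members two ring bonds break, N4-C8 and C8-C6, which cuts C8 out of the ring with O7 attached. In the remaining chain, N4-C1 rises to a double bond, C9-C1 drops to a single bond and C6-C9 rises to a double bond; in the piece that leaves, C8-O7 rises to a triple bond.

The varied group stays bonded to C1, and neither breaking bond touches C1. C1 is next to N4, an end of the breaking N4-C8, and it stands in both N4-C1 and C9-C1.

The products are carbon monoxide and an open chain: C9 holds the ester, the ketene carbon C6 with its oxygen, and C1, which carries the varied group and the imine nitrogen N4 with its methyl group.

The two barriers have the same kind of zero: the reactant at its lowest located minimum; two barriers that lie 1.0 kcal/mol or less apart count as too close to call; no structure is optimised anew for either level: the geometries are those of B3LYP-D3(BJ)/def2-SVP; every barrier below is an electronic energy in the gas phase.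

The barriers at B3LYP-D3(BJ)/def2-SVP are 45.7 kcal/mol for the 2-chlorophenyl member and 43.3 kcal/mol for the trifluoromethyl member, a gap of 2.4 kcal/mol with the trifluoromethyl member as the lower.

At ωB97M-V/def2-TZVP one finds a barrier of 43.1 kcal/mol for the 2-chlorophenyl member and of 41.1 kcal/mol for the trifluoromethyl member; the trifluoromethyl member's is the lower by 2.0 kcal/mol.

The change from B3LYP-D3(BJ)/def2-SVP to ωB97M-V/def2-TZVP moves the 2-chlorophenyl member's barrier by -2.6 kcal/mol and the trifluoromethyl member's by -2.2 kcal/mol; the gap between the two, counted as the trifluoromethyl member's barrier less the 2-chlorophenyl member's, changes from -2.4 kcal/mol to -2.0 kcal/mol, by 0.4 kcal/mol.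

Over 202 counted pairs, made of 139 reactions of this class, the same change of level moves a barrier by 2.7 kcal/mol in the median and a pair's gap by 0.5 kcal/mol, sizes without sign; eight of ten gaps move by 1.0 kcal/mol or less; the order that is called at B3LYP-D3(BJ)/def2-SVP, in 139 pairs, stands at ωB97M-V/def2-TZVP in 118, is turned round in none and is too close to call in 21; this pair is among those counted.

For a further pair of this class, the gap at ωB97M-V/def2-TZVP is usually found within 1.0 kcal/mol of the gap at B3LYP-D3(BJ)/def2-SVP; a barrier by itself moves by 2.7 kcal/mol in the median, at least twice as far as a gap (0.5 kcal/mol); the 1.0 kcal/mol comes from the spread of the gaps' moves and says nothing of the error of either level.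

The gap of this pair moves by 0.4 kcal/mol, which lies within the 1.0 kcal/mol that covers eight cases of ten; the pair's order holds: the trifluoromethyl member has the lower barrier at B3LYP-D3(BJ)/def2-SVP and at ωB97M-V/def2-TZVP.

How often such an estimate holds was counted on some computed cases of the class; for further cases it may hold less often.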